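`C/[N:9]=[N+:7](\C)[N-:2]c1c(F)c(F)c(F)c(F)c1F.Cl[C:1]#[CH:3]>>C[N:9]1[N:7](C)[N:2](c2c(F)c(F)c(F)c(F)c2F)[CH:3]=[C:1]1Cl`

`CCOC(=O)[N-:2]/[N+:7](C)=[N:9]/C.Cl[C:1]#[CH:3]>>CCOC(=O)[N:2]1[N:7](C)[N:9](C)[C:1](Cl)=[CH:3]1`

The two reactions drawn here belong to one class: read from left to right, each is a 1,3-dipolar cycloaddition of an azimine to an alkyne.

Common to both reactions is the alkyne, with chlorine on C1 and hydrogen on C3. Also common to both is the core of the azimine: a chain of three nitrogens, N2, N7 and N9, with one methyl group on N7 and another on N9. As drawn, N7 carries a formal positive charge, N2 carries a formal negative charge, and N7 and N9 are joined by a double bond. In the pentafluorophenyl member and the ethoxycarbonyl member alike, two bonds form: N9-C1 and N2-C3. N9-N7 drops to a single bond, and the triple bond C1-C3 becomes a double bond. Neither drawing shows a bond that breaks.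

The one group that differs sits on N2, an atom that gains a bond to C3. In the pentafluorophenyl member, N2 is attached to a carbon of a benzene ring whose five remaining carbons each bear fluorine. In the ethoxycarbonyl member, N2 is attached to a carbonyl carbon that also carries an ethoxy group. Each product is a five-membered ring of N2, N7, N9, C1 and C3, with three nitrogens in a row and no formal charges. Chlorine stands on C1 next to N9, hydrogen stands on C3 next to N2, and the varied group remains on N2.

Gaps of 1.0 kcal/mol or less are left uncalled; the geometries come from B3LYP-D3(BJ)/def2-SVP for both levels; every barrier below is an electronic energy in the gas phase; for either member a barrier is the height above the separated molecules. At B3LYP-D3(BJ)/def2-SVP one finds a barrier of 9.4 kcal/mol for the pentafluorophenyl member and of 4.8 kcal/mol for the ethoxycarbonyl member; the ethoxycarbonyl member's is the lower by 4.6 kcal/mol. At B3LYP-D3(BJ)/def2-TZVP the barrier is 15.3 kcal/mol for the pentafluorophenyl member and 9.8 kcal/mol for the ethoxycarbonyl member; the gap is 5.5 kcal/mol, and the lower barrier is the ethoxycarbonyl member's. The pentafluorophenyl member's barrier moves by +5.9 kcal/mol from B3LYP-D3(BJ)/def2-SVP to B3LYP-D3(BJ)/def2-TZVP, the ethoxycarbonyl member's by +5.0 kcal/mol; the gap, the ethoxycarbonyl member's barrier less the pentafluorophenyl member's, goes from -4.6 kcal/mol to -5.5 kcal/mol: a move of 0.9 kcal/mol. Across 532 counted pairs of 359 reactions in this class, a barrier's move has a median size of 5.1 kcal/mol, a gap's move one of 0.6 kcal/mol, and eight of ten gaps move by no more than 1.4 kcal/mol; the order that is called at B3LYP-D3(BJ)/def2-SVP, in 355 pairs, stands at B3LYP-D3(BJ)/def2-TZVP in 311, is turned round in none and is too close to call in 44; the count takes in this pair too. When a further pair of the class is taken up, the gap at B3LYP-D3(BJ)/def2-SVP stands for the gap at B3LYP-D3(BJ)/def2-TZVP, give or take 1.4 kcal/mol in eight cases of ten; a single barrier is another matter: its median move, 5.1 kcal/mol, is at least twice the gap's, 0.6 kcal/mol; these numbers leave aside how near either level comes to the truth. Here the gap moves by 0.9 kcal/mol, which is within the allowance of 1.4 kcal/mol; the order of the two holds, with the ethoxycarbonyl member the lower at B3LYP-D3(BJ)/def2-SVP as at B3LYP-D3(BJ)/def2-TZVP.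

How often such an estimate holds was counted on some computed cases of the class; for further cases it may hold less often.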